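How high is the barrier of this step, and how long is the forming bond at its transition state?

Let us begin with what the drawing shows: `C1(O[C@H](CC)c2c(Cl)c(O)c(c(Oc3c(CCC)[c:4]c(OC[CH:7]=[CH2:5])c(c3O)Cl)c21)Cl)=O>>c1(Oc2c(c(O)c(c3c2C(O[C@@H]3CC)=O)Cl)Cl)c([c:4]2c(c(c1O)Cl)OC[CH:7][CH2:5]2)CCC`. On the left, C4 is a ring carbon that carries the unpaired electron. One of its neighbours bears the propyl group, and the other bears the ether oxygen of the allyloxy group, with a chlorine on the next ring carbon beyond. In that allyl group, C5 is the terminal methylene carbon and C7 is the inner carbon of the double bond. On the right, C5-C4 is a new bond, C5-C7 falls to a single bond, and the unpaired electron sits on C7. The drawing shows an attack of an aryl radical on an allyl group that makes a six-membered ring.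

From the structures, the forecaster reasoned that an aryl radical would be very reactive toward an alkene. It expected some extra cost, since the tether would have to bring C5 to the radical orbital while the alkene stayed aligned. The forecaster judged that the remote aryloxy and lactone portion would have almost no influence. An early transition state should leave the forming bond stretched, and the tether should limit that stretch.

Now to the calculated structures. The reactant has C5-C7 at 1.32 Å in the path's first minimum. The optimised transition state has a C5-C4 separation of 2.35 Å at the saddle and C5-C7 at 1.34 Å at the transition state. The forecast of 2.35 Å for C5-C4 turned out right to the printed digit. The product has C5-C4 of length 1.51 Å at the path's product end and C5-C7 at 1.48 Å at the path's product end.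

That leaves your question about the height. Energies are gas-phase electronic energy, measured from the reactant-side minimum. Both geometries and energies were taken from OrbMol v2 (a neural network potential). For this closure the computation returns a barrier of 6.4 kcal/mol. The blind forecast of 7.5 kcal/mol for the barrier proved 1.1 kcal/mol too high. On the far side of the barrier stands a reaction energy that comes to -39.2 kcal/mol between the minima at either end. One starting conformer stands behind the barrier. The potential imitates ωB97M-V/def2-TZVPD.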